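When `C[N-][N+]#CC(C)(C)C` adds across `C=C[N+](=O)[O-]`, which of the two possible orientations has the lower barrier?

Start with the groups on the reacting atoms, as the labelled structures `CC(C)(C)[C:4]#[N+:3][N-:6]C` and `O=[N+]([O-])[CH:2]=[CH2:5]` show them. The chain of three atoms runs C4, N3, N6. C4 carries a tert-butyl group and is joined to N3 by a triple bond as drawn. N3 bears the formal positive charge. N6 bears the formal negative charge and a methyl group. In the alkene, C2 carries the nitro group and one hydrogen, and C5 is the methylene end with two hydrogens. C4 and N6 are the two ends of the chain that can take up a new bond, and C2 and C5 are the two alkene carbons on offer. Two pairings can be drawn, and they give two different five-membered rings.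

The path named substituted carbon at nitrogen is drawn as `CC(C)(C)[C:4]#[N+:3][N-:6]C.O=[N+]([O-])[CH:2]=[CH2:5]>>CC(C)(C)[C:4]1=[N:3][N:6](C)[C@@H:2]([N+](=O)[O-])[CH2:5]1`. Here C4-C5 forms and N6-C2 forms, and the nitro-bearing carbon ends up on N6 in `CN1N=C(C(C)(C)C)C[C@@H]1[N+](=O)[O-]`. The path named substituted carbon at carbon is drawn as `CC(C)(C)[C:4]#[N+:3][N-:6]C.O=[N+]([O-])[CH:2]=[CH2:5]>>CC(C)(C)[C:4]1=[N:3][N:6](C)[CH2:5][C@H:2]1[N+](=O)[O-]`. Here C4-C2 forms and N6-C5 forms, and the nitro-bearing carbon ends up on C4 in `C[N:6]1[CH2:5][C@@H:2]([N+](=O)[O-])[C:4](C(C)(C)C)=[N:3]1`. On both paths C5-C2 drops to a single bond, C4-N3 drops from a triple to a double bond, the tert-butyl group stays on C4 and the methyl group stays on N6. The two paths share their starting structures and differ only in which ends are joined.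

The forecaster reasoned that the two reacting orbitals would decide the orientation. The forecaster reasoned that the vacant orbital of the alkene would sit chiefly on C5. The forecaster thought that the occupied orbital would have a larger lobe on C4 than on N6. The best overlap would then pair C4 with C5 and leave N6 to bond with C2. The forecaster argued that bonding C4 to the bare C5 would keep the tert-butyl group away from the nitro group. The small methyl group on N6 should tolerate the nitro group next to it. The forecaster judged that the two arguments would reinforce each other. The forecaster expected that the substituted carbon at nitrogen path would have the lower barrier.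

Energies are given in electronic energy at ωB97M-V/def2-TZVP//B3LYP-D3(BJ)/def2-SVP in the gas phase and a barrier is counted from the separated molecules, unless something else is named. As to the two barriers, the blind forecast that the substituted carbon at nitrogen path would have the lower barrier does not hold: the barrier in electronic energy above the separated molecules at ωB97M-V/def2-TZVP//B3LYP-D3(BJ)/def2-SVP in the gas phase on the substituted carbon at carbon path, -3.6 kcal/mol, and that on the substituted carbon at nitrogen path, -3.2 kcal/mol, are about the same.

Each transition state has its reacting atoms in a ring of five atoms. Bond orders enter next, and bond orders are Wiberg bond orders in the IAO basis, at B3LYP-D3(BJ)/def2-SVP. Take the pairing of C4 with C5 and N6 with C2: the optimised structure has lengths of 2.32 Å for C4-C5 and 2.51 Å for N6-C2 at the transition state of the substituted carbon at nitrogen path. C4-C5 stands at 23% of its change in bond order, and N6-C2 stands at 13% of its change in bond order. The other pairing, C4 with C2 and N6 with C5, gives lengths of 2.51 Å for C4-C2 and 2.17 Å for N6-C5 at the transition state of the substituted carbon at carbon path. C4-C2 stands at 16% of its change in bond order, and N6-C5 stands at 28% of its change in bond order. Read along the reaction coordinate, the transition state is early in both paths.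

Set side by side, the barrier in electronic energy above the separated molecules at ωB97M-V/def2-TZVP//B3LYP-D3(BJ)/def2-SVP in the gas phase of the substituted carbon at nitrogen path and that of the substituted carbon at carbon path lie 0.4 kcal/mol apart, which counts as about the same. In answer to the question, the substituted carbon at carbon path and the substituted carbon at nitrogen path lie too close to name a winner.

Beyond the saddle points stand the two ring products, and the reaction energy in electronic energy between the separate, relaxed molecules of the two sides at ωB97M-V/def2-TZVP//B3LYP-D3(BJ)/def2-SVP in the gas phase on the substituted carbon at carbon path, -70.9 kcal/mol, is higher than that on the substituted carbon at nitrogen path, -74.9 kcal/mol. One further comparison remains: the barrier in electronic energy above the separated molecules at B3LYP-D3(BJ)/def2-SVP in the gas phase on the substituted carbon at carbon path, -8.7 kcal/mol, is lower than that on the substituted carbon at nitrogen path, -7.2 kcal/mol.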